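I start with what is drawn. The first molecule, `C1CC1[C:4]#[N+:1][O-:2]`, is a nitrile oxide. C4 carries a cyclopropyl group on one side and is triply bonded to N1 on the other. N1 bears the positive formal charge, O2 the negative one. The second molecule, `C1[CH:7]=[CH:8]1`, is cyclopropene. C7 and C8 are its doubly bonded carbons, each with one hydrogen, bridged by a methylene group.

Now the bonds. C4-C7 forms. O2-C8 forms. The reacting atoms C4, N1, O2, C8 and C7 make a ring of five atoms at the transition state. I write the product as `C1CC1C1=NO[C@H]2C[C@@H]12`.

How high is the climb? The forecaster reasoned that the dipole is a reactive one. It reasoned that the ring alkene should be an unusually willing partner, since its two trigonal carbons would turn tetrahedral and part of the ring's stored energy would already be released on the way up. The cyclopropyl group on the dipole was thought to add next to nothing to the cost. For the energy of reaction, the forecaster argued that two pi bonds would be traded for two sigma bonds, and that the disappearing ring double bond should push the balance further toward the product.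

I need a convention before any energy: unless something else is named, an energy here is an electronic energy at ωB97M-V/def2-TZVP on geometries from B3LYP-D3(BJ)/def2-SVP in the gas phase, and a barrier is counted from the separated molecules. For this saddle point the calculation finds a barrier of 9.4 kcal/mol in electronic energy above the separated molecules at ωB97M-V/def2-TZVP//B3LYP-D3(BJ)/def2-SVP in the gas phase. On the height, the blind forecast of 7.0 kcal/mol for the barrier in electronic energy above the separated molecules at ωB97M-V/def2-TZVP//B3LYP-D3(BJ)/def2-SVP in the gas phase came out 2.4 kcal/mol too low.

Next I change the kind of energy, one move at a time. With the vibrational ground level counted in, going from electronic energy to electronic energy with zero-point energy at B3LYP-D3(BJ)/def2-SVP in the gas phase moves the barrier, counted from the separated molecules, by 0.9 kcal/mol, which counts as about the same. Then the thermal terms: going from electronic energy to enthalpy at B3LYP-D3(BJ)/def2-SVP in the gas phase moves the barrier, counted from the separated molecules, by 0.3 kcal/mol, which counts as about the same. The free energy is the next move, and there going from electronic energy to free energy (harmonic, 1 atm) at B3LYP-D3(BJ)/def2-SVP in the gas phase raises the barrier, counted from the separated molecules, by 12.0 kcal/mol. I commit to the value this leaves, a barrier of 21.4 kcal/mol in free energy (harmonic, 1 atm) above the separated molecules at ωB97M-V/def2-TZVP//B3LYP-D3(BJ)/def2-SVP in the gas phase. Treating the soft vibrations differently, I arrive at a barrier of 21.9 kcal/mol in free energy (low modes after Grimme, 1 atm) above the separated molecules at ωB97M-V/def2-TZVP//B3LYP-D3(BJ)/def2-SVP in the gas phase.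

One choice remains, the standard state. For a dissolved species the free energy is referred to a concentration of one mole per litre and not to the pressure of an ideal gas. With that reference the same saddle point has a barrier of 20.0 kcal/mol in free energy (low modes after Grimme, 1 M) above the separated molecules at ωB97M-V/def2-TZVP//B3LYP-D3(BJ)/def2-SVP in the gas phase.

Last, the far side of the hill, where the computed result is a -75.1 kcal/mol reaction energy in electronic energy between the separate, relaxed molecules of the two sides at ωB97M-V/def2-TZVP//B3LYP-D3(BJ)/def2-SVP in the gas phase. The blind forecast of -60.0 kcal/mol for the reaction energy in electronic energy between the separate, relaxed molecules of the two sides at ωB97M-V/def2-TZVP//B3LYP-D3(BJ)/def2-SVP in the gas phase came out 15.1 kcal/mol too high.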